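What could the forecaster see, and what was hidden? It saw the structures, the list of bonds that change, the level and the medium. It saw no energy, no distance and no frequency. The starting material is `O=C1C=CCC1=O`, with labels `O=[C:6]1[C:1](=[O:5])[CH:3]=[CH:7][CH2:8]1`: a ring of five carbon atoms in which two neighbouring carbonyl carbons, C1 and C6, are followed by the methylene carbon C8 and the two alkene carbons C7 and C3. The products are three small molecules: carbon monoxide `[C-:1]#[O+:5]`, acetylene `[CH:3]#[CH:7]` and ketene `[CH2:8]=[C:6]=O`. To get there, C6-C1 breaks, C8-C7 breaks and C3-C1 breaks. Nothing new is joined.

What did the forecaster make of this? The forecaster reasoned that three ring bonds are given up with no new sigma bond in return. It reasoned that the only repayment would be extra pi bonding in the three fragments. The products should therefore lie above the reactant, and the forecaster concluded that the transition state would be late and the barrier would be high. On the distances, the forecaster thought that a bond between two acyl carbons would stretch easily. C6-C1 was expected to be clearly stretched at the saddle point. C8-C7 was expected to be stretched somewhat further still, because the forecaster pictured it as the bond that would let go at the end.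

What has to be known before anything else? Whether the three cleavages share one event. According to the calculation, along the path the bonds change in one stage, and the saddle point carries a single imaginary frequency of 610i cm-1. How long are the breaking bonds there? They start from a C6-C1 distance of 1.56 Å at the reactant end of the path, a C8-C7 distance of 1.51 Å and a C3-C1 distance of 1.48 Å. The calculation then gives lengths of 2.27 Å for C6-C1 and 2.28 Å for C8-C7 and 2.04 Å for C3-C1 at the transition state.

A distance says little about how much bonding remains, and that calls for bond orders; the charges are IAO charges and the bond orders are of Wiberg's kind, in the IAO basis, at B3LYP-D3(BJ)/def2-SVP. The calculation finds that C6-C1 has covered 73% of the way to its product bond order at the transition state and that C8-C7 has covered 72% of the way to its product bond order. For the third bond it finds that C3-C1 has covered 64% of the way to its product bond order. Over the set, the three breaking bonds have made 70% of their change in bond order on average. What of the bonds that stay? The calculation gives a bond order of 2.29 for C1-O5, a bond order of 1.49 for C6-C8 and a bond order of 2.48 for C7-C3.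

Which stretch carries the motion over the top? In the calculation, of the stretching of the three breaking bonds in the imaginary mode, C3-C1 makes up 41%, and of the stretching of the three breaking bonds in the imaginary mode, C8-C7 makes up 39%.

Now the energy, which needs a convention: unless something else is named, an energy here is an electronic energy at ωB97M-V/def2-TZVP on geometries from B3LYP-D3(BJ)/def2-SVP in the gas phase, and a barrier is counted from the minimum at the reactant end of the path. How high is the climb, and does the answer depend on the functional? The calculation finds that the same saddle point gives a barrier in electronic energy above the minimum at the reactant end of the path in the gas phase of 104.6 kcal/mol at B3LYP-D3(BJ)/def2-SVP, 101.3 kcal/mol at M06-2X/def2-TZVP and 104.7 kcal/mol at ωB97M-V/def2-TZVP. And where do the three fragments end up? The calculation gives a reaction energy of 58.7 kcal/mol in electronic energy between the minima at the two ends of the path at ωB97M-V/def2-TZVP//B3LYP-D3(BJ)/def2-SVP in the gas phase.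

With these numbers in hand, each guess can be taken in turn. On the height of the climb, the blind forecast of 68.0 kcal/mol for the barrier in electronic energy above the minimum at the reactant end of the path at ωB97M-V/def2-TZVP//B3LYP-D3(BJ)/def2-SVP in the gas phase came out 36.7 kcal/mol too low. On the place of the saddle point along the path, the blind forecast that the transition state would be late holds: this is a late transition state. On the bond between the two carbonyl carbons, the blind forecast of 2.05 Å for C6-C1 at the transition state came out 0.22 Å too short. On the bond between the methylene carbon and its alkene neighbour, the forecast of 2.15 Å for C8-C7 came out 0.13 Å too short, which counts as a hit.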